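`CC(=O)[C:6](C)=[N+:4]=[N-:7].Cl[C:5]#[CH:2]`

Good morning, everyone. Begin with the ring of atoms in which the bonds change: at the transition state the reacting atoms C6, N4, N7, C5 and C2 form a ring of five atoms. Which molecules bring these atoms? Here is the reaction as drawn: `CC(=O)[C:6](C)=[N+:4]=[N-:7].Cl[C:5]#[CH:2]>>CC(=O)[C@@:6]1(C)[N:4]=[N:7][C:5](Cl)=[CH:2]1`.

As drawn, from left to right, this step is a 1,3-dipolar cycloaddition of a diazo compound to an alkyne.

On the left you have the diazo compound `CC(=O)[C:6](C)=[N+:4]=[N-:7]`, and beside it the alkyne `[CH:2]#[C:5]Cl`. What does the diazo compound bring? It brings a chain of three atoms. C6 is a carbon joined by a double bond to N4, and N4 is joined by a double bond to N7. N4 bears a formal positive charge and N7 a formal negative charge. And the alkyne? Its two carbons, C5 and C2, share a triple bond.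

What stands on these reacting atoms? Look at C6 first. Beyond the chain it bears a methyl group and an acetyl group, and the carbonyl carbon of that acetyl group is bonded directly to C6. On the alkyne, C5 bears the chlorine atom and C2 bears the one hydrogen.

Now read the right-hand side, `CC(=O)[C@:6]1(C)[CH:2]=[C:5](Cl)[N:7]=[N:4]1`. Which bonds must change? Two bonds form. C6-C2 is a new bond, joining the carbon end of the chain to the hydrogen-bearing alkyne carbon. N7-C5 is the other new bond, joining the nitrogen end of the chain to the chlorine-bearing carbon. These two bonds close the ring. Does anything leave? You find every atom of both molecules again in the product, and the drawing shows no bond that breaks outright.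

The bonds already present change as well. C6-N4 drops to a single bond. C2-C5 is triple on the left and double on the right. N4-N7 is drawn as a double bond on both sides, and the formal charges on N4 and N7 are gone from the product. C6 now has four neighbours: the methyl group, the acetyl group, N4 and C2.

The calculation traced the path from the saddle point down to both ends. How far have C6-C2 and N7-C5 come at that saddle point?

A bond's progress is the share made of its change in Wiberg bond order from end to end of the path; the energies, electronic, in the gas phase, at B3LYP-D3(BJ)/def2-SVP, count from the complex of the two partners. This step's barrier is 19.8 kcal/mol and its reaction energy -44.3 kcal/mol. The saddle point in numbers: C6-C2 2.24 Å (bond order 0.29) and N7-C5 2.29 Å (bond order 0.25). At the saddle point the two forming bonds have come 26% of their way on the mean; its class, 233 steps computed alike, has a median of 27%, with eight of ten from 23% to 30%: this step lies inside that span. These steps split at their median reaction energy, -44.0 kcal/mol: the more downhill half has its saddle points at a median of 25%, the other half at 28%: in this class the bonds have come less far at the saddle points of the more downhill steps; this step is of the more downhill half. Three classes, computed alike and ordered by their median reaction energies, each with that median and, behind it, the median of how far the bonds have come at its saddle points: this step's class, 233 steps: -44.0 kcal/mol, 27%; a [3,3]-sigmatropic rearrangement of an allylic imidate to an amide (the Overman type), 90 steps: -19.1 kcal/mol, 45%; a Diels-Alder reaction of an azine with an alkene, 210 steps: -7.0 kcal/mol, 42%. Within 4 points of the median of this step's class: there lie eight of ten or more of its steps, and so much a next step of the class has to allow for; less far the more downhill that next step is. At the more reliable ωB97M-V/def2-TZVP the median reaction energy for the Diels-Alder reaction of an azine with an alkene would be about -13 kcal/mol in place of -7.0 kcal/mol.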